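Question: for the step `C[Se:4]c1cccnc1.C1CC1[C:5](=[O:9])[O:1][OH:8]>>C[Se@@:4](c1cccnc1)=[O:8].C1CC1[C:5]([OH:9])=[O:1]`, how high is the barrier at each level of theory examined, and how far does the number differ from one level to the next?

Two bonds form, Se4-O8 and H8-O9, and two break, O8-H8 and O8-O1. As drawn, Se4 carries a methyl group and a pyridine ring. O8 is the outer oxygen of the peroxide link and bears H8, while O1 joins that link to C5. O9 is the carbonyl oxygen on C5, and C5 also bears a cyclopropane ring. In the product O8 stands on Se4 and the former H8 stands on O9. C5-O9 drops to a single bond and O1-C5 rises to a double bond, so a carboxylic acid remains on the cyclopropane ring. As drawn, from left to right, this step is an oxidation of a selenide to the selenoxide by a peracid.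

How high is the saddle point between these two ends, and what energy lies between the ends themselves? The saddle point and the minima on both sides were optimised at B3LYP-D3(BJ)/def2-SVP, and every other level named below is a single point on those geometries. Unless something else is named, barriers are counted from the complex of the two partners and given in electronic energy, in the gas phase, at B3LYP-D3(BJ)/def2-SVP. The step has a 13.6 kcal/mol barrier above the complex of the two partners, in electronic energy at B3LYP-D3(BJ)/def2-SVP in the gas phase. For the whole step the calculation finds a reaction energy that comes to -32.6 kcal/mol between the minima at the two ends of the path, in electronic energy at B3LYP-D3(BJ)/def2-SVP in the gas phase.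

What stands at B3LYP/def2-SVP, where the dispersion term is left out? Here the step has a 9.1 kcal/mol barrier above the complex of the two partners, in electronic energy at B3LYP/def2-SVP//B3LYP-D3(BJ)/def2-SVP in the gas phase. Its two ends are separated by a reaction energy that comes to -34.7 kcal/mol between the minima at the two ends of the path, in electronic energy at B3LYP/def2-SVP//B3LYP-D3(BJ)/def2-SVP in the gas phase. At B3LYP-D3(BJ)/def2-SVP, in electronic energy, the D3(BJ) dispersion term raises the barrier, counted from the complex of the two partners, by 4.5 kcal/mol.

Next comes a second functional on the same basis set: what does PBE0-D3(BJ)/def2-SVP give? The computed step carries a 16.3 kcal/mol barrier above the complex of the two partners, in electronic energy at PBE0-D3(BJ)/def2-SVP//B3LYP-D3(BJ)/def2-SVP in the gas phase. For its two ends there is a reaction energy that comes to -33.1 kcal/mol between the minima at the two ends of the path, in electronic energy at PBE0-D3(BJ)/def2-SVP//B3LYP-D3(BJ)/def2-SVP in the gas phase. With B3LYP-D3(BJ)/def2-SVP as the reference, PBE0-D3(BJ)/def2-SVP//B3LYP-D3(BJ)/def2-SVP gives a barrier, counted from the complex of the two partners, that is 2.7 kcal/mol higher, in electronic energy in the gas phase.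

One question remains, that of the basis set: what does PBE0-D3(BJ)/def2-TZVP give for this saddle point? The single-point calculation yields a 14.3 kcal/mol barrier above the complex of the two partners, in electronic energy at PBE0-D3(BJ)/def2-TZVP//B3LYP-D3(BJ)/def2-SVP in the gas phase. Its two ends come with a reaction energy that comes to -38.4 kcal/mol between the minima at the two ends of the path, in electronic energy at PBE0-D3(BJ)/def2-TZVP//B3LYP-D3(BJ)/def2-SVP in the gas phase. With B3LYP-D3(BJ)/def2-SVP as the reference, PBE0-D3(BJ)/def2-TZVP//B3LYP-D3(BJ)/def2-SVP moves the barrier, counted from the complex of the two partners, by no more than 0.7 kcal/mol, in electronic energy in the gas phase: the two values count as about the same.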